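Start with the groups around the reacting atoms, here in the step as drawn: `C[C:9](=[CH:10][CH-:1][N+:4](c1ccccc1Cl)=[CH2:2])[CH3:6]>>C[C:9](/[CH:10]=[CH:1]\[N:4](c1ccccc1Cl)[CH3:2])=[CH2:6]`. The step drawn here, read from left to right, is a [1,6] shift of hydrogen from a methyl group, cis to the dipole on the far carbon of the vinyl group, to the methylene end of a vinyl azomethine ylide, giving an N-methyl-1-aminodiene. What do you see at the nitrogen? N4 carries the formal positive charge and bears an aryl ring with a chlorine ortho to N4, and it holds C2 by a double bond and C1 by a single bond. C1 carries the formal negative charge and one hydrogen, and it is joined to C10. C10 is tied by a double bond to C9, and C9 bears two methyl groups, one of them the C6 group that holds H6. And on the product side? The formal charges are gone: this is a neutral molecule in which N4 bears the aryl ring, C1 and a methyl group made from C2. Which bonds change? H6 passes from C6 to C2: H6-C2 is the new bond, and H6-C6 is lost. C6-C9 rises to a double bond, so C6 is now a terminal methylene on C9. C9-C10 drops to a single bond, C10-C1 rises to a double bond, and N4-C2 drops to a single bond. The new C10-C1 double bond is drawn with C9 and N4 cis. One set of geometries, optimised at B3LYP-D3(BJ)/def2-SVP, serves both levels; all energies are electronic energies in the gas phase; reaction energies are differences between the reactant and the product, each at its lowest located minimum. The reaction energy of this step is -27.4 kcal/mol at M06-2X/def2-TZVP, -28.8 kcal/mol at ωB97M-V/def2-TZVP, a shift of -1.4 kcal/mol. Within the class, over 127 counted steps, the median shift is -1.7 kcal/mol, with eight of ten between -2.6 kcal/mol and -1.0 kcal/mol; this step is among those counted and lies inside that span. On a further step of the class, take 1.7 kcal/mol off its reaction energy at M06-2X/def2-TZVP to estimate the one at ωB97M-V/def2-TZVP, allowing 0.9 kcal/mol, that span's farthest reach from its median; the margin tells how well the one level can stand in for the other in this class, not how accurate either is; 0.9 kcal/mol of margin on a median of 1.7 kcal/mol is more than half: what carries to a further step is the direction of the shift more than its size. This step by the rule: -27.4 kcal/mol less 1.7 kcal/mol comes to -29.1 kcal/mol; the value computed at ωB97M-V/def2-TZVP is -28.8 kcal/mol, 0.3 kcal/mol away, inside the margin; if the 1.7 kcal/mol is left out, the gap comes to 1.4 kcal/mol.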